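In `Fc1ccc([C:9](=[O:7])[CH2:2][SiH3:6])cc1>>Fc1ccc([C:9]([O:7][SiH3:6])=[CH2:2])cc1`, the bond Si6-O7 has to form and the bond Si6-C2 has to break. The silyl group stands on C2, and O7 is double-bonded to C9, so silicon has to pass between C2 and O7, the two ends of a chain with C9 in the middle. As drawn, C2-C9 rises to a double bond and C9-O7 drops to a single bond, while the fluorinated ring on C9 keeps its bonds. The step drawn here, read from left to right, is a 1,3-shift of a silyl group from carbon to oxygen.

The saddle point and the minima on both sides were optimised at B3LYP-D3(BJ)/def2-SVP in gas phase; every other level here is a single point on those geometries. How high is the saddle point of this step? How far does that number differ from level to level, and what becomes of the reaction energy?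

Unless the sentence names something else, read every energy as electronic energy at B3LYP-D3(BJ)/def2-SVP in the gas phase and every barrier as measured from the reactant at its lowest located minimum. The geometry's own level yields a 30.2 kcal/mol barrier in electronic energy above the reactant at its lowest located minimum at B3LYP-D3(BJ)/def2-SVP in the gas phase. Staying with one functional and changing the basis set, a single point gives a 27.1 kcal/mol barrier in electronic energy above the reactant at its lowest located minimum at B3LYP-D3(BJ)/def2-TZVP//B3LYP-D3(BJ)/def2-SVP in the gas phase. Changing the functional on that basis set brings a 26.6 kcal/mol barrier in electronic energy above the reactant at its lowest located minimum at M06-2X/def2-TZVP//B3LYP-D3(BJ)/def2-SVP in the gas phase. A third functional appears with two basis sets, and the first of them yields a 32.0 kcal/mol barrier in electronic energy above the reactant at its lowest located minimum at ωB97X-D/6-311+G(d,p)//B3LYP-D3(BJ)/def2-SVP in the gas phase. The second gives a 32.0 kcal/mol barrier in electronic energy above the reactant at its lowest located minimum at ωB97X-D/def2-SVP//B3LYP-D3(BJ)/def2-SVP in the gas phase.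

Now the other end of the path: where does the product, with silicon on O7, stand against the reactant? The geometry's own level gives a reaction energy of -4.0 kcal/mol in electronic energy between the reactant and the product, each at its lowest located minimum at B3LYP-D3(BJ)/def2-SVP in the gas phase. The first single point yields a reaction energy of -7.9 kcal/mol in electronic energy between the reactant and the product, each at its lowest located minimum at B3LYP-D3(BJ)/def2-TZVP//B3LYP-D3(BJ)/def2-SVP in the gas phase. The next one brings a reaction energy of -10.2 kcal/mol in electronic energy between the reactant and the product, each at its lowest located minimum at M06-2X/def2-TZVP//B3LYP-D3(BJ)/def2-SVP in the gas phase. The third functional then gives a reaction energy of -1.3 kcal/mol in electronic energy between the reactant and the product, each at its lowest located minimum at ωB97X-D/6-311+G(d,p)//B3LYP-D3(BJ)/def2-SVP in the gas phase. Its second basis set yields a reaction energy of -1.0 kcal/mol in electronic energy between the reactant and the product, each at its lowest located minimum at ωB97X-D/def2-SVP//B3LYP-D3(BJ)/def2-SVP in the gas phase.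

What separates each barrier from that of the geometry's own level, taken in the same order? Beginning with the change of basis set, set against B3LYP-D3(BJ)/def2-SVP, B3LYP-D3(BJ)/def2-TZVP//B3LYP-D3(BJ)/def2-SVP lowers the barrier, counted from the reactant at its lowest located minimum, by 3.1 kcal/mol; both barriers are in electronic energy in the gas phase. On the change of functional, set against B3LYP-D3(BJ)/def2-SVP, M06-2X/def2-TZVP//B3LYP-D3(BJ)/def2-SVP lowers the barrier, counted from the reactant at its lowest located minimum, by 3.6 kcal/mol; both barriers are in electronic energy in the gas phase. For the third functional, set against B3LYP-D3(BJ)/def2-SVP, ωB97X-D/6-311+G(d,p)//B3LYP-D3(BJ)/def2-SVP raises the barrier, counted from the reactant at its lowest located minimum, by 1.8 kcal/mol; both barriers are in electronic energy in the gas phase. With its second basis set, set against B3LYP-D3(BJ)/def2-SVP, ωB97X-D/def2-SVP//B3LYP-D3(BJ)/def2-SVP raises the barrier, counted from the reactant at its lowest located minimum, by 1.8 kcal/mol; both barriers are in electronic energy in the gas phase.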